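`C[Si](C)(C)[N:4]=[N+:2]=[N-:3].c1cc([C:7]#[CH:9])co1`

What does the group on C7 do to the barrier when a silyl azide adds across a terminal alkyne? The 3-furyl member is drawn as `C[Si](C)(C)[N:4]=[N+:2]=[N-:3].c1cc([C:7]#[CH:9])co1>>C[Si](C)(C)[n:4]1[n:2][n:3][cH:9][c:7]1-c1ccoc1`, and the (methoxycarbonyl)methyl member as `C[Si](C)(C)[N:4]=[N+:2]=[N-:3].COC(=O)C[C:7]#[CH:9]>>COC(=O)C[c:7]1[n:4]([Si](C)(C)C)[n:2][n:3][cH:9]1`. In both, the trimethylsilyl group sits on N4, and N4 forms a new bond to C7 while the terminal nitrogen N3 forms a new bond to C9. The hydrogen stays on C9, so the group on C7 is the one substituent on the alkyne. That group is the one change, and it sits directly on a reacting atom. In the 3-furyl member the furan ring is bonded to C7 itself; in the other member a methylene carbon stands between C7 and the ester group.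

The forecaster reasoned that the methylene carbon would insulate the ester group from the triple bond and that the ester group would act only inductively. The forecaster reasoned that conjugation with the furan ring should narrow the orbital gap to the azide in either sense. The forecaster thought that the ring could also accept charge or radical character developing at C7. The forecaster expected the 3-furyl member to have the lower barrier, and it guessed a size for the gap.

What follows is electronic energy at ωB97M-V/def2-TZVP on geometries from B3LYP-D3(BJ)/def2-SVP in the gas phase, with each barrier counted from the separated molecules, wherever nothing else is named. On the order of the two members, the blind forecast that the 3-furyl member would have the lower barrier does not hold: the barrier in electronic energy above the separated molecules at ωB97M-V/def2-TZVP//B3LYP-D3(BJ)/def2-SVP in the gas phase for the (methoxycarbonyl)methyl member, 19.8 kcal/mol, is lower than that for the 3-furyl member, 21.8 kcal/mol. The blind forecast of 1.5 kcal/mol for the gap by which the 3-furyl member would lie below the other, both barriers taken in electronic energy above the separated molecules at ωB97M-V/def2-TZVP//B3LYP-D3(BJ)/def2-SVP in the gas phase, came out 3.5 kcal/mol too large. Stated as a difference between the members, the barrier in electronic energy above the separated molecules at ωB97M-V/def2-TZVP//B3LYP-D3(BJ)/def2-SVP in the gas phase of the 3-furyl member lies 2.0 kcal/mol above that of the (methoxycarbonyl)methyl member.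

Now to the transition states, where the reacting atoms form a ring of five atoms in each member. The changed group sits on C7, and the questions are how far N4-C7 and N3-C9 have come. The bond orders are of Wiberg's kind, in the IAO basis, at B3LYP-D3(BJ)/def2-SVP. The two members are about the same in the mean share of their change in bond order that the two forming bonds have made, the share of its change in bond order that N4-C7 has made, the share of its change in bond order that N3-C9 has made and the synchronicity, all at the transition state. Taking the two forming bonds against each other, N3-C9 and N4-C7 are about equally far along at the transition state of the (methoxycarbonyl)methyl member. As to the place on the path, the transition state is early in both members.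

Where the step ends, the reaction energy in electronic energy between the separate, relaxed molecules of the two sides at ωB97M-V/def2-TZVP//B3LYP-D3(BJ)/def2-SVP in the gas phase for the (methoxycarbonyl)methyl member, -69.5 kcal/mol, is lower than that for the 3-furyl member, -66.0 kcal/mol. Set beside the first pair of barriers, the barrier in electronic energy above the separated molecules at B3LYP-D3(BJ)/def2-SVP in the gas phase for the 3-furyl member, 16.0 kcal/mol, is higher than that for the (methoxycarbonyl)methyl member, 12.6 kcal/mol.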